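The forecaster's first thought on seeing `O(C)c1cc(F)c(cn1)C[C@H](C)[C@@]12OCOC1=CC(=O)[C@H](C2)C[CH:8]=[CH2:2].C1CCCC([C:4]#[N+:3][O-:1])C1>>c1c(c(F)cc(n1)OC)C[C@H](C)[C@@]12OCOC1=CC(=O)[C@@H](C[C@H:8]1[O:1][N:3]=[C:4](C3CCCCC3)[CH2:2]1)C2` was that the reacting alkene would be an unactivated one, the terminal double bond of the allyl side chain. Read left to right, the step is a cycloaddition of a nitrile oxide to a terminal alkene.

The labels mark what changes. C2 and C8 are the two alkene carbons of the side chain, with C2 the terminal methylene and C8 the carbon bonded to the rest of the chain. C4, N3 and O1 make up the nitrile oxide unit, and the cyclohexyl ring is bonded to C4. C2-C4 and C8-O1 are the two bonds that form. As drawn, C2-C8 drops to a single bond and C4-N3 drops from a triple to a double bond. The product carries a new five-membered ring on its side chain, with one nitrogen and one oxygen in that ring. The six-membered ring with its ketone and ring double bond carries no labels.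

The forecaster was given the drawings, the bonds that change, the method and what was asked, but no number. The forecaster reasoned that the linear dipole would have to bend and that the alkene would have to pyramidalize. Both changes should cost energy. The forecaster expected the strong drive toward the product and early bonding to pay back much of that cost. It reasoned that the alkyl group on C8 would make the alkene a slightly better donor. The forecaster argued that the large substrate would offer the dipole contact near its ketone, acetal and pyridine regions. It concluded that this contact should pull the barrier below the figure for the reacting groups alone. The forecaster pictured an early transition state. It expected the new carbon-carbon bond to be shorter there than the new carbon-oxygen bond. It reasoned that overlap should be largest at the dipole carbon. It argued that the alkyl group should hold C8 back from O1.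

Two things interest a synthetic chemist here: the height of the barrier and the look of the new bonds. OrbMol v2 (a neural network potential) produced both geometries and energies. The potential approximates ωB97M-V/def2-TZVPD. A small network trained on similar steps at the potential's target DFT level corrected geometries and energies alike. The scale is gas-phase electronic energy, from the separate molecules. Across the whole reaction the computation returns a -47.7 kcal/mol reaction energy between the isolated, relaxed molecules of both sides. For the saddle point it gives a barrier of 12.1 kcal/mol. The blind forecast of 10.0 kcal/mol for the barrier lay 2.1 kcal/mol too low. One starting conformer stands behind the barrier.

Now the saddle-point structure itself. GFN2-xTB provided the Wiberg bond orders and the charges. The substrate has given up electron density at the transition state, and the cyclohexyl nitrile oxide has taken up electron density at the saddle point. The alkene carbons show a bond order of 1.68 for C2-C8 in the transition structure. The nitrile oxide unit shows a bond order of 2.10 for C4-N3 and a bond order of 1.36 for N3-O1. The two new bonds show a bond order of 0.28 for C2-C4 and a bond order of 0.19 for C8-O1.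

The distances complete the picture. The new carbon-carbon bond shows a C2-C4 separation of 1.51 Å at the product end of the path, set beside a C2-C4 distance of 2.14 Å in the transition structure. The guess of 2.24 Å for C2-C4 was 0.10 Å too long. The new carbon-oxygen bond comes next, with a C8-O1 distance of 1.45 Å at the path's product end, set beside C8-O1 of length 2.31 Å in the transition structure. The forecast of 2.40 Å for C8-O1 proved 0.09 Å too long.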